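In `CO/[CH:1]=[CH:8]/[CH2:9][B:4](OC)OC` the alkene carbon C1 carries a methoxy group and one hydrogen, its neighbour C8 carries one hydrogen, and the methylene carbon C9 on C8 carries the boron atom B4, which bears two methoxy groups. The double bond C1-C8 is drawn with the E configuration, with the methoxy group and C9 on opposite sides. In `FC[CH:3]=[O:6]` the carbonyl carbon C3 carries one hydrogen and a fluoromethyl group, and O6 is the carbonyl oxygen. The step as drawn is `CO/[CH:1]=[CH:8]/[CH2:9][B:4](OC)OC.FC[CH:3]=[O:6]>>CO[C@@H:1]([CH:8]=[CH2:9])[C@H:3](CF)[O:6][B:4](OC)OC`. As drawn, from left to right, this step is an allylboration of an aldehyde.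

The boron atom B4 starts with three neighbours, C9 and two methoxy oxygens, and the carbonyl oxygen O6 starts with C3 as its only neighbour. Two bonds form: C1-C3 joins the two molecules at carbon, and B4-O6 joins them at boron and oxygen. One bond breaks, C9-B4. Three further bonds change order: C1-C8 drops to a single bond, C8-C9 rises to a double bond, and O6-C3 drops to a single bond. At the saddle point the calculation has C1, C3, O6, B4, C9 and C8 in a ring of six atoms, with a chair shape. The product `CO[C@@H:1]([CH:8]=[CH2:9])[C@H:3](CF)[O:6][B:4](OC)OC` has a vinyl group made up of C8 and C9, and this group stands on C1. C1 also bears its methoxy group, one hydrogen and the new bond to C3. C3 bears one hydrogen, the fluoromethyl group and O6, now a single-bonded oxygen linking C3 to boron. B4 bears three oxygens and no carbon. C1 and C3 are both stereocentres in the product, each drawn with a defined configuration.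

Electronic energies in the gas phase, barriers from the complex of the two partners; both levels on geometries from B3LYP-D3(BJ)/def2-SVP. At B3LYP-D3(BJ)/def2-SVP the saddle point lies 0.5 kcal/mol below the separated molecules and above the complex to which they first bind, 13.4 kcal/mol below them: the barriers here count from that complex. One caution: in a basis of this size each partner borrows the other's basis functions once the two are close, which lowers the complex and the transition state by a few kcal/mol against the separated molecules (basis-set superposition). 12.9 kcal/mol at B3LYP-D3(BJ)/def2-SVP, 17.5 kcal/mol at ωB97M-V/def2-TZVP: this step's barrier moves by +4.6 kcal/mol between the two. The class's own record, 112 steps computed alike: a median move of +3.5 kcal/mol, eight of ten from +2.6 kcal/mol to +4.8 kcal/mol: this step lies inside that span. A next step of this class computed alike: its barrier at B3LYP-D3(BJ)/def2-SVP plus the class's median, give or take 1.3 kcal/mol, is what to expect at ωB97M-V/def2-TZVP: it held in eight of ten or more of these steps. For this step too the sum came within the allowance: 16.4 kcal/mol, 1.1 kcal/mol from its barrier at ωB97M-V/def2-TZVP; with nothing added the two barriers lie 4.6 kcal/mol apart; this step is itself among the 112 steps counted.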